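Notes to self on the cycloaddition `Cl[C:2]#[N+:9][O-:1].C[C:4](C)=[CH:8]Cl>>C[C:4]1(C)[O:1][N:9]=[C:2](Cl)[C@H:8]1Cl`. Start with what the drawings show. In `Cl[C:2]#[N+:9][O-:1]` the chain runs O1, N9, C2, with a chlorine on C2, a formal negative charge on O1 and a formal positive charge on N9. In `C[C:4](C)=[CH:8]Cl` the double bond joins C4 and C8; C4 bears two methyl groups, C8 bears one hydrogen and one chlorine. So both carbons that end up joined to each other, C2 and C8, carry a chlorine, while O1 meets the carbon with the two methyl groups.

Reading on to the product `C[C:4]1(C)[O:1][N:9]=[C:2](Cl)[C@H:8]1Cl`: two bonds form, C2-C8 and O1-C4. The triple bond C2-N9 drops to a double bond, and C8-C4 drops to a single bond. The product is a five-membered ring as drawn, and C8 is now a stereocentre holding hydrogen, chlorine and two ring neighbours. At the saddle point the reacting atoms form a ring of five atoms.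

Bookkeeping before any energy: the level is B3LYP-D3(BJ)/def2-SVP in the gas phase and the energies are given in electronic energy, unless something else is named; a barrier is counted from the separated molecules. The saddle point and the minima on both sides were optimised at B3LYP-D3(BJ)/def2-SVP; each of the other levels is a single point on those geometries.

Questions I want answered. How high is the barrier at the geometry's own level? What does the same step get when the level is swapped, one name after another? How far does each number stand from the starting one, and in which direction?

The starting value for the approach of the two molecules is a barrier of 5.8 kcal/mol in electronic energy above the separated molecules at B3LYP-D3(BJ)/def2-SVP in the gas phase. Next in my list of levels comes a barrier of 13.1 kcal/mol in electronic energy above the separated molecules at B3LYP/def2-SVP//B3LYP-D3(BJ)/def2-SVP in the gas phase. Keeping the first name but changing the basis set, the step has a barrier of 8.2 kcal/mol in electronic energy above the separated molecules at B3LYP-D3(BJ)/def2-TZVP//B3LYP-D3(BJ)/def2-SVP in the gas phase. With the remaining level the calculation finds a barrier of 10.7 kcal/mol in electronic energy above the separated molecules at ωB97M-V/def2-TZVP//B3LYP-D3(BJ)/def2-SVP in the gas phase.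

Reaction energies, same order of levels. For ring closure to the product the geometry's own level yields a reaction energy in electronic energy between the separate, relaxed molecules of the two sides at B3LYP-D3(BJ)/def2-SVP in the gas phase that comes to -53.1 kcal/mol. Then there is a reaction energy in electronic energy between the separate, relaxed molecules of the two sides at B3LYP/def2-SVP//B3LYP-D3(BJ)/def2-SVP in the gas phase that comes to -45.8 kcal/mol. After that I note a reaction energy in electronic energy between the separate, relaxed molecules of the two sides at B3LYP-D3(BJ)/def2-TZVP//B3LYP-D3(BJ)/def2-SVP in the gas phase that comes to -49.2 kcal/mol. The fourth entry is a reaction energy in electronic energy between the separate, relaxed molecules of the two sides at ωB97M-V/def2-TZVP//B3LYP-D3(BJ)/def2-SVP in the gas phase that comes to -60.5 kcal/mol.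

Now the shifts of the barrier, again in that order. Set against B3LYP-D3(BJ)/def2-SVP, B3LYP/def2-SVP//B3LYP-D3(BJ)/def2-SVP raises the barrier, counted from the separated molecules, by 7.3 kcal/mol, both in electronic energy in the gas phase. Set against B3LYP-D3(BJ)/def2-SVP, B3LYP-D3(BJ)/def2-TZVP//B3LYP-D3(BJ)/def2-SVP raises the barrier, counted from the separated molecules, by 2.4 kcal/mol, both in electronic energy in the gas phase. Set against B3LYP-D3(BJ)/def2-SVP, ωB97M-V/def2-TZVP//B3LYP-D3(BJ)/def2-SVP raises the barrier, counted from the separated molecules, by 4.9 kcal/mol, both in electronic energy in the gas phase.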